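`C/[N:3]=[N+:8](\C)[N-:6]C(=O)C(F)(F)F.C[C:1]#[C:5]C`

The ring in which the bonds change has five atoms at the transition state, N3, N8, N6, C5 and C1, and they come from the two molecules of the reaction `C/[N:3]=[N+:8](\C)[N-:6]C(=O)C(F)(F)F.C[C:1]#[C:5]C>>C[N:3]1[N:8](C)[N:6](C(=O)C(F)(F)F)[C:5](C)=[C:1]1C`.

What does the nitrogen partner contribute? The molecule `C/[N:3]=[N+:8](\C)[N-:6]C(=O)C(F)(F)F` is an open chain of three nitrogen atoms. N3 carries a methyl group and stands doubly bonded to N8. N8 carries the second methyl group and the formal positive charge. N6 carries the formal negative charge and a trifluoroacetyl group, bound through its carbonyl carbon.

What does the other partner contribute? The molecule `C[C:1]#[C:5]C` is a symmetric alkyne. Its two inner carbons, C1 and C5, share a triple bond, and each carries a methyl group. As drawn the two carbons are alike, and the labels alone tell them apart.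

Which atoms meet? The ends of the nitrogen chain are N3 and N6, and the triple bond offers C1 and C5. N3-C1 forms and N6-C5 forms, two new bonds in the same step. N8 stays the middle atom of the chain, bonded to neither carbon.

What becomes of the multiple bonds? N3-N8 drops to a single bond. C1-C5 drops to a double bond. No bond of the drawn structures breaks, and both formal charges are gone in the product.

What stands at the end? The product `C[C:1]1=[C:5](C)[N:6](C(=O)C(F)(F)F)[N:8](C)[N:3]1C` is a neutral five-membered ring with the nitrogens N3, N8 and N6 in a row and the carbons C5 and C1 completing it. N3, N8, C1 and C5 each carry a methyl group, and N6 keeps the trifluoroacetyl group.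

How high is the pass that leads to this ring?

Energies are electronic, at B3LYP-D3(BJ)/def2-SVP; the barrier is counted from the complex of the two partners; each number in a solvent rests on single points at the gas-phase geometries and is set against the gas phase; 0.5 kcal/mol or less counts as about the same. The calculation assigns the step a barrier of 15.2 kcal/mol in the gas phase. In the conductor-like model acetonitrile raises the barrier by 2.2 kcal/mol and toluene raises it by 1.2 kcal/mol. In SMD acetonitrile raises the barrier by 2.6 kcal/mol and toluene raises it by 0.9 kcal/mol. For each solvent the two continuum models, the conductor-like one and SMD, give barriers within 0.5 kcal/mol of each other.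

What happens to the charge on the reacting atoms on the way to the saddle point?

Charges are IAO charges. The labelled atoms are the nitrogens N3, N8 and N6 and the carbons C1 and C5; at them N3-C1 and N6-C5 form, N3-N8 drops to a single bond and C1-C5 drops to a double bond. The labelled atoms bear 0.30 e less charge, whatever its sign, at the transition state than at the reactant end of the path. Take 100 steps computed alike whose labelled atoms bear over 0.10 e less charge, signs aside, at the transition state: acetonitrile in the conductor-like model lowers the barrier in 31 of them, leaves it about the same in 35 and raises it in 34; this step is among the 34 with the higher barrier; in SMD acetonitrile raises this step's barrier.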